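A forecaster given this step could see the structures, the bonds that change, the level and the medium; it could see no number of the calculation. The reaction as drawn is `O=S(O[c:5]1[cH:3][c:4](OC)ccc1)(/C=C/c1ccc(cc1)Cl)=O.[C:7](F)(F)F>>c1cc(ccc1/C=C/S(=O)(O[C:5]1C=CC=[C:4](OC)[C@H:3]1[C:7](F)(F)F)=O)Cl`. The change drawn is an addition of a small carbon radical to a carbon of a six-membered aromatic ring. The substrate is a benzene ring with a methoxy group on C4 and a sulfonate ester oxygen on C5, and C3, which carries a hydrogen, lies between these two carbons. The trifluoromethyl radical brings C7, which bears three fluorines. In the product C3-C7 forms, and C3 carries both C7 and its hydrogen. The ring bonds C5-C3 and C4-C3 each drop to a single bond.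

The forecaster reasoned that the radical was reactive and electron-poor. It reasoned that the oxygen lone pair of the methoxy group would raise the electron density at C3. It thought that charge transfer from the ring to the radical would help at the saddle point. The forecaster judged that the sulfonate ester would offset part of this help by inductive withdrawal. The radical should then reach C3 at low electronic cost. The forecaster reasoned that two species merging into one would lose translational and rotational entropy. It concluded that the free energy barrier would be almost wholly entropic in origin. The forecaster also reasoned that a strongly exothermic addition should have an early transition state. The forming C3-C7 bond should then be long, beyond a normal single bond.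

Barriers count from the separated molecules, as gas-phase free energy (298 K, 1 atm, low modes treated after Grimme). The neural network potential OrbMol v2 supplied geometries and energies. The two sides of the step are separated by a -7.0 kcal/mol reaction energy between the isolated, relaxed molecules of both sides. The transition state presents a 15.0 kcal/mol barrier. The blind guess of 11.0 kcal/mol for the barrier turned out 4.0 kcal/mol too low. The barrier rests on a single initial conformer.

The geometry comes next. The substrate ring shows C5-C3 measuring 1.39 Å in the path's first minimum and a C4-C3 distance of 1.39 Å at the start of the path. The product shows C5-C3 at 1.50 Å at the product end and a C4-C3 distance of 1.51 Å at the product end of the path, beside C3-C7 at 1.54 Å in the path's last minimum. The ring at the saddle point shows C5-C3 of length 1.42 Å at the transition state and a C4-C3 distance of 1.42 Å at the saddle point. The bond between the two partners there shows C3-C7 at 2.19 Å at the saddle point. The guess of 2.35 Å for C3-C7 turned out 0.16 Å too long. The potential mimics ωB97M-V in def2-TZVPD. A shift fitted to DFT on like steps raised the energy of the separated reactants by four tenths of a kcal/mol.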